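`[CH2:6]1[N:4]([CH2:5][CH2:7][CH:2]([CH2:3]1)[N:1]1CCOC1=O)C(c1c(n2c(n1)c(C(F)(F)F)cc(-c1cocc1)c2)Cl)=O`

The part that moves here is the saturated ring C5-C7-C2-C3-C6-N4, shown in this amide: `[CH2:6]1[N:4]([CH2:5][CH2:7][CH:2]([CH2:3]1)[N:1]1CCOC1=O)C(c1c(n2c(n1)c(C(F)(F)F)cc(-c1cocc1)c2)Cl)=O`. What happens here is a piperidine ring moving out of its chair. C2 carries N1, the ring nitrogen of an oxazolidinone, a cyclic carbamate attached through that nitrogen alone. N4, across the ring from C2, is acylated: its carbonyl leads to a fused bicyclic imidazopyridine bearing chlorine beside the carbonyl attachment, a trifluoromethyl group and a furan ring. The structures and energies rest on a neural network potential, OrbMol v2. The drawing leaves several matters open. Where does the oxazolidinone stand on the starting chair, and what form does the ring reach? Does N4 stay pyramidal along the way? What is the barrier, and how far above the start does the new form lie? The chair is the one in which N1 on C2 is equatorial. The ring begins as a chair and finishes as a boat-like form. The total pucker of the ring moves from 0.57 Å through 0.61 Å in the transition structure to 0.76 Å. The potential imitates ωB97M-V with def2-TZVPD. The sum of the three bond angles at N4 is about 355° in the chair, 359° in the transition state and about 360° in the boat-like form. Gas-phase electronic energy is meant, counted from the starting form. The ring climbs from the chair over a barrier of 7.1 kcal/mol. The path started from a single initial conformer. The second minimum sits 4.2 kcal/mol above the first, and from there it faces a return barrier of 2.9 kcal/mol. This is the first leg of a ring inversion; the way on to the other chair was not computed.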